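`C[c:2]1[n:1][n:3](-c2cccc(F)c2)[c:9](=O)[o:5]1`

What sits around the reacting atoms? The reactant is a five-membered ring. A methyl group stands on C2, a fluorophenyl group stands on N3, and C9 carries a carbonyl oxygen, with O5 linking C9 to C2. The reaction as drawn is `C[c:2]1[n:1][n:3](-c2cccc(F)c2)[c:9](=O)[o:5]1>>C[C:2]#[N+:1][N-:3]c1cccc(F)c1.O=[C:9]=[O:5]`. As drawn, from left to right, this step is a loss of carbon dioxide from a 1,3,4-oxadiazol-2(3H)-one to a nitrile imine.

Which bonds go? C2-O5 and N3-C9 break. C9 leaves with both oxygens as carbon dioxide, and C2, N1 and N3 remain as the nitrile imine.

What should this cost? The forecaster reasoned that the step would give up the ring's stabilisation and two sigma bonds. The forecaster thought that the second pi bond of the new triple bond and the second carbonyl of carbon dioxide would pay back part of that. It expected the nitrile imine to be a high-energy dipole beside a very stable carbon dioxide. It concluded that the electronic energy change should be uphill. It expected the barrier to exceed that change because the ring would have to be disrupted before the new pi bonds were formed.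

How high is the saddle point? Energies are given in electronic energy at ωB97M-V/def2-TZVP//B3LYP-D3(BJ)/def2-SVP in the gas phase, unless something else is named, and a barrier is counted from the reactant at its lowest located minimum. The calculation finds a barrier of 59.6 kcal/mol in electronic energy above the reactant at its lowest located minimum at ωB97M-V/def2-TZVP//B3LYP-D3(BJ)/def2-SVP in the gas phase. The blind forecast of 40.0 kcal/mol for the barrier in electronic energy above the reactant at its lowest located minimum at ωB97M-V/def2-TZVP//B3LYP-D3(BJ)/def2-SVP in the gas phase came out 19.6 kcal/mol too low.

What happens to this barrier in the other kinds of energy? Zero-point energy comes in to give a barrier of 56.0 kcal/mol in electronic energy with zero-point energy above the reactant at its lowest located minimum at ωB97M-V/def2-TZVP//B3LYP-D3(BJ)/def2-SVP in the gas phase. Enthalpy comes next, with a barrier of 56.9 kcal/mol in enthalpy above the reactant at its lowest located minimum at ωB97M-V/def2-TZVP//B3LYP-D3(BJ)/def2-SVP in the gas phase. Free energy then brings a barrier of 54.0 kcal/mol in free energy (harmonic, 1 atm) above the reactant at its lowest located minimum at ωB97M-V/def2-TZVP//B3LYP-D3(BJ)/def2-SVP in the gas phase. Treating the low modes after Grimme yields a barrier of 54.6 kcal/mol in free energy (low modes after Grimme, 1 atm) above the reactant at its lowest located minimum at ωB97M-V/def2-TZVP//B3LYP-D3(BJ)/def2-SVP in the gas phase.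

For a dissolved species, the standard state of a free energy is the reference concentration to which that free energy is referred. Referred to that state, the calculation has a barrier of 54.0 kcal/mol in free energy (harmonic, 1 M) above the reactant at its lowest located minimum at ωB97M-V/def2-TZVP//B3LYP-D3(BJ)/def2-SVP in the gas phase. The Grimme treatment of the low modes then carries a barrier of 54.6 kcal/mol in free energy (low modes after Grimme, 1 M) above the reactant at its lowest located minimum at ωB97M-V/def2-TZVP//B3LYP-D3(BJ)/def2-SVP in the gas phase.

From where else can the climb be counted? The minimum at the reactant end of the path is a starting point of its own. Counted from it, the saddle point stands at a barrier of 59.6 kcal/mol in electronic energy above the minimum at the reactant end of the path at ωB97M-V/def2-TZVP//B3LYP-D3(BJ)/def2-SVP in the gas phase.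

Where does the step lead? The path ends with a 43.6 kcal/mol reaction energy in electronic energy between the minima at the two ends of the path at ωB97M-V/def2-TZVP//B3LYP-D3(BJ)/def2-SVP in the gas phase. It also carries a 37.6 kcal/mol reaction energy in electronic energy between the minima at the two ends of the path at B3LYP-D3(BJ)/def2-SVP in the gas phase. The two sides show a 48.5 kcal/mol reaction energy in electronic energy between the separate, relaxed molecules of the two sides at ωB97M-V/def2-TZVP//B3LYP-D3(BJ)/def2-SVP in the gas phase. The blind forecast of 21.0 kcal/mol for the reaction energy in electronic energy between the separate, relaxed molecules of the two sides at ωB97M-V/def2-TZVP//B3LYP-D3(BJ)/def2-SVP in the gas phase came out 27.5 kcal/mol too low.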